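The ring of atoms in which the bonds change, straight off the drawing: `CC[C:4]#[N+:6][N-:3]C.C1CC1[N:8]=[CH2:2]>>CC[C:4]1=[N:6][N:3](C)[CH2:2][N:8]1C1CC1`. Going round it: C4, N6, N3, C2, N8, then back to C4. The left partner is `CC[C:4]#[N+:6][N-:3]C`, a chain of three reacting atoms, C4, N6 and N3, with a triple bond between C4 and N6 and a single bond between N6 and N3 as drawn. It carries a formal plus on N6 and a formal minus on N3. The right partner is `[CH2:2]=[N:8]C1CC1`, whose reacting part is the double bond between N8 and C2. The product is `CCC1=NN(C)CN1C1CC1`, a neutral molecule with no formal charges.

The step drawn here, read from left to right, is a 1,3-dipolar cycloaddition of a nitrile imine to an imine.

Now the account of the bonds, atom by atom. Two bonds form: C4-N8 and N3-C2. Each of them joins one end of the three-atom chain to one end of the double bond, so the chain and the double bond close into one ring. C4-N6 drops to a double bond. N8-C2 drops to a single bond. N6-N3 is drawn single on both sides of the arrow, so I give it no word of change here. No bond is drawn as broken in this step: every atom of the two partners stays in the product.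

What sits on the reacting atoms, as drawn. C4 bears an ethyl group, attached through its methylene carbon, and keeps it in the product. N6 bears no group at all, in the partner or in the product. N3 bears a methyl group. C2 is a methylene end, with two hydrogens and no other group. N8 bears the cyclopropyl group, attached through one ring carbon.

Reading the product the same way: C4 holds the ethyl group, the double bond to N6 and the new bond to N8. N3 holds the methyl group, N6 and C2. C2 stands between N3 and N8. At the saddle point the reacting atoms form a ring of five atoms.

How far a bond has come means the share that it has made of its change in Wiberg bond order between the path's two ends; energies are electronic, at B3LYP-D3(BJ)/def2-SVP, in the gas phase, counted from the complex of the two partners.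

7.7 kcal/mol up to the saddle point, -54.4 kcal/mol from end to end of the path.

The saddle point has C4-N8 at 2.13 Å (bond order 0.26) and N3-C2 at 2.46 Å (bond order 0.19).

The 39 steps of its class, computed alike, have a median of 21% for how far the two forming bonds have come at the saddle point, and eight of ten lie between 19% and 24%; here it is 21% on the mean: this step lies inside that span.

Of these steps the half with a reaction energy of -52.4 kcal/mol or under has its saddle points at a median of 20%, the other half at 22%: 2 points apart, the more downhill half the less far along, but step by step the tie is weak (a correlation of +0.39 between reaction energy and progress; under +0.50): in this class the two halves do not part clearly; this step is of the more downhill half.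

Its class beside two others computed alike, in the order of their median reaction energies; each gives that median and the median of how far the bonds have come at the saddle points: this step's own class, 39 steps: -52.4 kcal/mol, 21%; 53 steps of the kind a 1,3-dipolar cycloaddition of a diazo compound to an imine: -14.6 kcal/mol, 37%; 386 steps of the kind a cheletropic loss of carbon monoxide from a cyclic ketone to a diene: +28.9 kcal/mol, 58%.

Eight of ten or more of the steps of this step's class keep within 3 points of its median; allow for as much on a next step of the class.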